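Start with what sits on the reacting atoms in `Br[C:3]#[N+:4][O-:6].C[C:5](C)=[CH:9]c1ccccc1F>>C[C:5]1(C)[O:6][N:4]=[C:3](Br)[C@@H:9]1c1ccccc1F`. Bromine sits on C3, and C3 is joined to N4, which carries O6. On the alkene, C5 bears two methyl groups, while C9 bears one hydrogen and a benzene ring with a fluorine ortho to the link. Two bonds form, C3-C9 and O6-C5, while C9-C5 drops to a single bond and C3-N4 drops from a triple to a double bond. The product carries a five-membered ring.

The step drawn here, read from left to right, is a 1,3-dipolar cycloaddition of a nitrile oxide to an alkene.

The forecaster reasoned that the two methyl groups on C5 should push the barrier up, and that the ring on C9 should do the same. It reasoned that a trisubstituted alkene should be less reactive than a terminal one. It reasoned that the bromine on C3 should keep the dipole reactive and offset part of that. The forecaster expected a strongly negative reaction energy from trading two pi bonds for two sigma bonds. It expected the lost conjugation of the alkene with the aryl ring to temper that slightly.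

The setting, unless another is named: electronic energy, ωB97M-V/def2-TZVP//B3LYP-D3(BJ)/def2-SVP, the gas phase, with a barrier measured from the separated molecules.

For this saddle point the calculation arrives at a 9.3 kcal/mol barrier at ωB97M-V/def2-TZVP//B3LYP-D3(BJ)/def2-SVP in the gas phase, in electronic energy, above the separated molecules. The blind forecast of 13.5 kcal/mol for the barrier in electronic energy above the separated molecules at ωB97M-V/def2-TZVP//B3LYP-D3(BJ)/def2-SVP in the gas phase lies 4.2 kcal/mol over the calculated value.

That figure is the bare electronic one, and other kinds of energy can be laid over the same saddle point. Zero-point energy is the vibrational energy that every molecule keeps even in its lowest state. Including it gives a 9.6 kcal/mol barrier at ωB97M-V/def2-TZVP//B3LYP-D3(BJ)/def2-SVP in the gas phase, in electronic energy with zero-point energy, above the separated molecules. Enthalpy comes next, with a 9.1 kcal/mol barrier at ωB97M-V/def2-TZVP//B3LYP-D3(BJ)/def2-SVP in the gas phase, in enthalpy, above the separated molecules. Free energy then brings a 21.7 kcal/mol barrier at ωB97M-V/def2-TZVP//B3LYP-D3(BJ)/def2-SVP in the gas phase, in free energy (harmonic, 1 atm), above the separated molecules. Treating the low modes after Grimme gives a 22.1 kcal/mol barrier at ωB97M-V/def2-TZVP//B3LYP-D3(BJ)/def2-SVP in the gas phase, in free energy (low modes after Grimme, 1 atm), above the separated molecules. Switching the standard state gives a 19.8 kcal/mol barrier at ωB97M-V/def2-TZVP//B3LYP-D3(BJ)/def2-SVP in the gas phase, in free energy (harmonic, 1 M), above the separated molecules. The low-mode treatment in that standard state comes to a 20.2 kcal/mol barrier at ωB97M-V/def2-TZVP//B3LYP-D3(BJ)/def2-SVP in the gas phase, in free energy (low modes after Grimme, 1 M), above the separated molecules.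

Now the starting point of the count. The two partners can also be taken together, as the complex at the reactant end of the path. From there the calculation has a 15.8 kcal/mol barrier at ωB97M-V/def2-TZVP//B3LYP-D3(BJ)/def2-SVP in the gas phase, in electronic energy, above the complex of the two partners. Enthalpy from that same zero shows a 14.6 kcal/mol barrier at ωB97M-V/def2-TZVP//B3LYP-D3(BJ)/def2-SVP in the gas phase, in enthalpy, above the complex of the two partners. The matching free-energy figure is a 16.8 kcal/mol barrier at ωB97M-V/def2-TZVP//B3LYP-D3(BJ)/def2-SVP in the gas phase, in free energy (low modes after Grimme, 1 M), above the complex of the two partners.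

Where does the step lead? The separated sides show a -60.9 kcal/mol reaction energy at ωB97M-V/def2-TZVP//B3LYP-D3(BJ)/def2-SVP in the gas phase, in electronic energy, between the separate, relaxed molecules of the two sides. The blind forecast of -42.0 kcal/mol for the reaction energy in electronic energy between the separate, relaxed molecules of the two sides at ωB97M-V/def2-TZVP//B3LYP-D3(BJ)/def2-SVP in the gas phase lies 18.9 kcal/mol over the calculated value. The path shows a -54.4 kcal/mol reaction energy at ωB97M-V/def2-TZVP//B3LYP-D3(BJ)/def2-SVP in the gas phase, in electronic energy, between the minima at the two ends of the path. The path also shows a -44.0 kcal/mol reaction energy at B3LYP-D3(BJ)/def2-SVP in the gas phase, in electronic energy, between the minima at the two ends of the path.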